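In `C/[N:8]=[C:6](C)/[CH:7]=[CH:3]/N>>C[N:8]1[C:6](C)=[CH:7][C@H:3]1N`, one bond has to be made, C3-N8, and none has to be broken outright, while three bonds change order along the chain of N8, C6, C7 and C3. What is called its class here: steps of two public data sets, computed anew, whose bonds form, break and change in order between the same elements and in the same pattern as this one's. The reactant is an open chain in which two double bonds alternate with a single bond: N8 is doubly bonded to C6, C6 is singly bonded to C7, and C7 is doubly bonded to C3. It is an imine whose carbon is joined to the carbon of an enamine. N8 bears a methyl group, and C6 bears a second methyl group. C7 bears one hydrogen. C3 bears one hydrogen and an amino group, whose nitrogen lies outside the bonds that change. The methyl groups and the amino group stay attached to the same atoms throughout. The two ends of the chain, N8 and C3, are the atoms that have to meet, and C3-N8 forms between them. In the same step C7-C3 drops to a single bond, C6-C7 rises to a double bond, and C6-N8 drops to a single bond. No hydrogen moves and no atom leaves, and reactant and product are isomers. At the saddle point the reacting atoms form a ring of four atoms. The product holds a four-membered ring, closed by the new C3-N8 bond, with a carbon-carbon double bond inside it. N8 now bears three single bonds, and C3 is a stereocentre that the open chain did not have. Electronic energies in the gas phase, barriers from the minimum at the reactant end of the path; both levels on geometries from B3LYP-D3(BJ)/def2-SVP. This step's barrier is 34.6 kcal/mol at M06-2X/def2-TZVP and 33.2 kcal/mol at ωB97M-V/def2-TZVP: it moves by -1.4 kcal/mol. For that change the class's median is -1.6 kcal/mol over 261 steps computed alike; eight of ten lie between -2.2 kcal/mol and -1.2 kcal/mol; this step lies inside that span. For a next step of this class computed alike: add the class's median to the barrier at M06-2X/def2-TZVP and allow for 0.6 kcal/mol: in eight of ten or more of these steps the sum lay that near the barrier at ωB97M-V/def2-TZVP. On this step itself 34.6 kcal/mol with the median added gives 33.0 kcal/mol, 0.2 kcal/mol from the 33.2 kcal/mol at ωB97M-V/def2-TZVP: within that allowance; without the median added the miss is 1.4 kcal/mol; this step is itself among the 261 steps counted.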